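How do these two molecules become one?

Let us begin with the drawing: `O=c1o[cH:7][c:1](C(F)(F)F)[cH:8][cH:3]1.CC(C)(C)[C:5]#[CH:6]>>CC(C)(C)[C:5]1=[CH:6][C@H:3]2C(=O)O[C@@H:7]1[C:1](C(F)(F)F)=[CH:8]2`. In the pyrone, `O=c1o[cH:7][c:1](C(F)(F)F)[cH:8][cH:3]1`, the ring holds six atoms, five carbons and one oxygen. C7 is bonded to the ring oxygen and carries a hydrogen. C3 stands next to the carbonyl carbon of the ring and carries a hydrogen too. C1, the neighbour of C7, carries the trifluoromethyl group, and C8 lies between C1 and C3. In the alkyne, `CC(C)(C)[C:5]#[CH:6]`, C5 carries the tert-butyl group and C6 carries a hydrogen, with the triple bond between them.

Now compare the two sides of the drawing. Two bonds form: C3-C6 and C7-C5. C6-C5 goes from a triple bond to a double bond. C3-C8 and C1-C7 drop to single bonds, and C8-C1 rises to a double bond. The carbonyl carbon stays on C3 and the ring oxygen stays on C7.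

The step drawn here, read from left to right, is a Diels-Alder reaction of a 2-pyrone with an alkyne.

To follow the path we need numbers, and two conventions go with them. For all that comes, the level is B3LYP-D3(BJ)/def2-SVP in the gas phase and the energies are given in electronic energy, unless something else is named; a barrier is counted from the complex of the two partners. Bond orders are Wiberg bond orders in the IAO basis.

Take the two pairs of atoms that must bond, C3 with C6 and C7 with C5, and see where they stand on the climb. At 4% of the stretch of the path in which the bonds change the electronic energy at B3LYP-D3(BJ)/def2-SVP in the gas phase is 13.8 kcal/mol above the complex of the two partners, with C3-C6 at 2.60 Å (bond order 0.06), C7-C5 at 2.64 Å (0.06).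

Keep your eye on those same four atoms while the energy climbs. Where does the transition state lie? The transition state lies at 40% of the stretch of the path in which the bonds change. And how high is it? The calculation gives a barrier of 23.7 kcal/mol in electronic energy above the complex of the two partners at B3LYP-D3(BJ)/def2-SVP in the gas phase, and beside it stands a barrier of 27.0 kcal/mol in electronic energy above the complex of the two partners at ωB97M-V/def2-TZVP//B3LYP-D3(BJ)/def2-SVP in the gas phase. How far have the two forming bonds come at that point? The two forming bonds have made 33% of their change in bond order at the transition state, on average: by that measure (under 40% early, over 60% late) it is early; where it lies on the way, in per cent of the stretch, is another measure. Along the path the bonds change in one stage.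

Beyond the summit, the atoms to look at are again C3 and C6, and C7 and C5. At 50% of the stretch of the path in which the bonds change the electronic energy at B3LYP-D3(BJ)/def2-SVP in the gas phase is 22.2 kcal/mol above the complex of the two partners, with C3-C6 at 2.15 Å (bond order 0.45), C7-C5 at 2.14 Å (0.46). At 50% of that stretch the path is not yet at its end: the energy there lies 56.4 kcal/mol above the minimum at the product end of the path. The step has a -34.2 kcal/mol reaction energy in electronic energy between the minima at the two ends of the path at B3LYP-D3(BJ)/def2-SVP in the gas phase.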